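Across `CC[C@@H:4]1[CH:3]=[CH:7][S:6]1>>CC/[CH:4]=[CH:3]/[CH:7]=[S:6]`, the bond S6-C4 has to break, and no new bond between atoms forms. The other changes lie in bonds already present: C3-C4 rises to a double bond, S6-C7 rises to a double bond and C7-C3 drops to a single bond. An ethyl group stands on C4 on both sides of the arrow, while the stereocentre at C4 of the reactant is gone in the product. The reactant carries a four-membered ring with one sulfur atom, and the product is an open chain.

As drawn, from left to right, this step is a four-electron ring opening of a 2H-thiete.

How high is the barrier of this step? Which number answers that question once zero-point energy, enthalpy or free energy replaces the bare electronic energy? What becomes of it when the same structures go to other levels of theory? And where, in energy, does the step end? Every quoted barrier of one saddle point has to name its kind of energy, its zero and its level.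

Throughout, unless something else is named, an energy here is an electronic energy at ωB97M-V/def2-TZVP on geometries from B3LYP-D3(BJ)/def2-SVP in the gas phase and a barrier is counted from the reactant at its lowest located minimum. On that footing the calculation finds a barrier that comes to 27.0 kcal/mol in electronic energy above the reactant at its lowest located minimum at ωB97M-V/def2-TZVP//B3LYP-D3(BJ)/def2-SVP in the gas phase. Zero-point energy enters next, in a barrier that comes to 25.5 kcal/mol in electronic energy with zero-point energy above the reactant at its lowest located minimum at ωB97M-V/def2-TZVP//B3LYP-D3(BJ)/def2-SVP in the gas phase. The enthalpy of activation is the enthalpy of the saddle point minus that of the reactant. The saddle point has a barrier that comes to 25.6 kcal/mol in enthalpy above the reactant at its lowest located minimum at ωB97M-V/def2-TZVP//B3LYP-D3(BJ)/def2-SVP in the gas phase. With free energy the calculation arrives at a barrier that comes to 24.6 kcal/mol in free energy (harmonic, 1 atm) above the reactant at its lowest located minimum at ωB97M-V/def2-TZVP//B3LYP-D3(BJ)/def2-SVP in the gas phase. The treatment of the low modes enters in a barrier that comes to 25.1 kcal/mol in free energy (low modes after Grimme, 1 atm) above the reactant at its lowest located minimum at ωB97M-V/def2-TZVP//B3LYP-D3(BJ)/def2-SVP in the gas phase. The other standard state appears in a barrier that comes to 24.6 kcal/mol in free energy (harmonic, 1 M) above the reactant at its lowest located minimum at ωB97M-V/def2-TZVP//B3LYP-D3(BJ)/def2-SVP in the gas phase and, with the low modes treated, in a barrier that comes to 25.1 kcal/mol in free energy (low modes after Grimme, 1 M) above the reactant at its lowest located minimum at ωB97M-V/def2-TZVP//B3LYP-D3(BJ)/def2-SVP in the gas phase.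

The next comparison holds the structures fixed and changes the level. One set of structures, the saddle point and the minima on both sides as optimised at B3LYP-D3(BJ)/def2-SVP, gives a barrier in electronic energy above the reactant at its lowest located minimum in the gas phase of 21.3 kcal/mol at B3LYP-D3(BJ)/def2-SVP, 20.9 kcal/mol at B3LYP-D3(BJ)/def2-TZVP, 26.9 kcal/mol at M06-2X/6-31G(d), 26.6 kcal/mol at ωB97X-D/def2-SVP and 27.0 kcal/mol at ωB97M-V/def2-TZVP. Three comparisons start from the level that produced the geometries. In the opening comparison, from B3LYP-D3(BJ)/def2-SVP to B3LYP-D3(BJ)/def2-TZVP//B3LYP-D3(BJ)/def2-SVP the barrier, counted from the reactant at its lowest located minimum, moves by 0.4 kcal/mol: the two values count as about the same; both barriers are in electronic energy in the gas phase. In the second comparison, from B3LYP-D3(BJ)/def2-SVP to M06-2X/6-31G(d)//B3LYP-D3(BJ)/def2-SVP the barrier, counted from the reactant at its lowest located minimum, rises by 5.6 kcal/mol; both barriers are in electronic energy in the gas phase. In the third comparison, from B3LYP-D3(BJ)/def2-SVP to ωB97X-D/def2-SVP//B3LYP-D3(BJ)/def2-SVP the barrier, counted from the reactant at its lowest located minimum, rises by 5.3 kcal/mol; both barriers are in electronic energy in the gas phase.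

Where does the step lead? The step has a reaction energy that comes to -8.0 kcal/mol in electronic energy between the minima at the two ends of the path at B3LYP-D3(BJ)/def2-SVP in the gas phase. It has a reaction energy that comes to -2.0 kcal/mol in electronic energy between the minima at the two ends of the path at ωB97M-V/def2-TZVP//B3LYP-D3(BJ)/def2-SVP in the gas phase.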